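`C=[C:5](N)[C:7](=O)/[C:8](C)=[CH:2]\O`

Question: how high is the barrier of this step, and what margin belongs on a further step of its class? The ring of atoms in which the bonds change, C5, C7, C8 and C2 at the saddle point, belongs to the step `C=[C:5](N)[C:7](=O)/[C:8](C)=[CH:2]\O>>C=[C:5](N)[CH:2](O)[C:8](C)=[C:7]=O`. The class of this step gathers steps that start from one molecule, drawn from two public data sets and recomputed at one level, in each of which, as here, a carbon-carbon bond forms, a carbon-carbon bond breaks, a carbon-carbon single bond becomes a double bond and a carbon-carbon double bond becomes a single bond. The sorting looks at the changing bonds and at which of them share an atom, at nothing beyond in the molecule; the members hold up to 10 non-hydrogen atoms. The reactant is an open chain with no ring in it. C7 is a ketone carbon, bonded to its oxygen and standing between C5 and C8. C5 carries an amino group and is joined by a double bond to a methylene end. C8 carries a methyl group and is double-bonded to C2, an enol carbon that bears a hydroxyl group and one hydrogen. In the step, C7-C5 breaks and C5-C2 forms. C7-C8 rises to a double bond and C8-C2 drops to a single bond. The product is a ketene, with C7 bonded to its oxygen and to C8 by double bonds, and C2 is now a saturated carbon bearing C5, C8, its hydroxyl group and its hydrogen. Measured from the minimum at the reactant end of the path, the two barriers share one level, B3LYP-D3(BJ)/def2-SVP, which also gave geometries and harmonic frequencies; the gas counts as ideal, 1 atm, 298.15 K; in this class one molecule passes through the saddle point. Three terms lead from the electronic barrier to the free energy of activation: zero-point energy, thermal enthalpy, and minus the temperature times the entropy, each as a change. In free energy the barrier of this step reads 66.5 kcal/mol, in electronic energy 70.0 kcal/mol: they differ by the correction, -3.5 kcal/mol. One molecule keeps its translation and nearly all its rotation: the entropy term alone comes to -0.8 kcal/mol. Four in five of 812 counted steps of the class show a correction from -3.8 kcal/mol to -0.1 kcal/mol, median -2.1 kcal/mol; this step's correction lies inside that range. To estimate a further step of this class, take 2.1 kcal/mol off its electronic barrier and expect to be within 2.0 kcal/mol, as for at least four in five counted steps. On this step the rule predicts 67.9 kcal/mol, the calculation finds 66.5 kcal/mol, 1.4 kcal/mol away, inside the margin.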